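`C/[N+:9]([O-:5])=[CH:8]/c1cccc(C#N)c1.[CH:6]#[CH:7]>>C[N:9]1[O:5][CH:7]=[CH:6][C@@H:8]1c1cccc(C#N)c1`

`C/[CH:8]=[N+:9](/C)[O-:5].[CH:6]#[CH:7]>>C[C@@H:8]1[N:9](C)[O:5][CH:7]=[CH:6]1`

As drawn, from left to right, either reaction is a 1,3-dipolar cycloaddition of a nitrone to an alkyne.

Same in both: the alkyne is acetylene, with C6 and C7 joined by a triple bond and one hydrogen on each. The nitrone core is shared as well: C8 is double-bonded to N9, and N9 carries a methyl group and O5, with a formal plus on N9 and a formal minus on O5. Two bonds form, C8-C6 and O5-C7, and no bond breaks as drawn. C8-N9 drops to a single bond. C6-C7 is triple in the alkyne and double in the product.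

The one change is the group on C8, and C8 is itself a reacting atom, one end of the new C8-C6 bond. In the 3-cyanophenyl member, that group is a benzene ring bonded to C8, with the cyano group meta to that attachment point. In the methyl member, it is a methyl group. Each product is a neutral ring of five atoms, running N9, O5, C7, C6, C8, with no formal charges left. C8 is now a ring carbon and a drawn stereocentre, bearing one hydrogen and the varied group, and N9 keeps its methyl group.

The geometries come from B3LYP-D3(BJ)/def2-SVP for both levels; gaps of 1.0 kcal/mol or less are left uncalled; the barriers are given in electronic energy, in the gas phase; for either member a barrier is the height above the separated molecules.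

At M06-2X/def2-TZVP the barrier is 16.8 kcal/mol for the 3-cyanophenyl member and 15.3 kcal/mol for the methyl member: the two lie 1.5 kcal/mol apart, and the methyl member has the lower barrier.

For the 3-cyanophenyl member the barrier at ωB97M-V/def2-TZVP is 15.4 kcal/mol, for the methyl member it is 14.5 kcal/mol; the gap, 0.9 kcal/mol, is too close to call.

From M06-2X/def2-TZVP to ωB97M-V/def2-TZVP the 3-cyanophenyl member's barrier moves by -1.4 kcal/mol and the methyl member's by -0.8 kcal/mol; the gap, the methyl member's barrier less the 3-cyanophenyl member's, goes from -1.5 kcal/mol to -0.9 kcal/mol: a move of 0.6 kcal/mol.

Taking the counted pairs of the class together, 292 pairs of 296 reactions, the median size of a barrier's move is 1.2 kcal/mol, that of a gap's move 0.2 kcal/mol; 0.3 kcal/mol or less is the move of eight gaps in ten; counted over the 196 pairs whose gap is called at M06-2X/def2-TZVP: the same order at ωB97M-V/def2-TZVP in 182, the other order in none, too close to call in 14; the count takes in this pair too.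

Turning to a further pair of the class, what the gap is at M06-2X/def2-TZVP serves as the estimate at ωB97M-V/def2-TZVP, and eight of ten stay within 0.3 kcal/mol of that; against a gap's 0.2 kcal/mol, a barrier's own median move is 1.2 kcal/mol: twice as much or more; what is counted is what the change of level does to a pair's gap, not the error of either level.

With 0.6 kcal/mol, the move of this pair's gap lies beyond the allowance of 0.3 kcal/mol; the pair's order, called at M06-2X/def2-TZVP, comes too close to call at ωB97M-V/def2-TZVP.

How often such an estimate holds was counted on some computed cases of the class; for further cases it may hold less often.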